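`[BH3-:1][NH3+:9].C[C:6](CC(F)F)=[O:4]>>[BH2:1][NH2:9].C[C@H:6](CC(F)F)[OH:4]`

`[BH3-:1][NH3+:9].COC(=O)OC[C:6](C)=[O:4]>>[BH2:1][NH2:9].COC(=O)OC[C@@H:6](C)[OH:4]`

Taken from left to right as drawn, the one reaction is a transfer of two hydrogens from an amine borane to a carbonyl group and so is the other.

Both members share the same amine borane on the left-hand side, with B1 bonded to N9, and the same boron-nitrogen product on the right-hand side. Both also use a ketone carbonyl group, C6 double-bonded to O4, with a methyl group on C6. On the left-hand side of each member, the amine borane stands beside its ketone, with H9 on N9 and H1 on B1. On the right-hand side stand the alcohol made from that ketone and the amine borane short of two hydrogens. Between the two sides, H9-O4 forms and H1-C6 forms, while H9-N9 breaks and B1-H1 breaks. C6-O4 drops to a single bond.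

The two members differ in one group: the difluoromethyl member has a difluoromethyl group where the methoxycarbonyloxy member has a methoxycarbonyloxy group. In each ketone that group is attached to the methylene carbon bonded to C6, and it sits on that same methylene carbon in the alcohol. On both sides it is one carbon away from C6, the difluoromethyl group joined through its carbon and the methoxycarbonyloxy group through an oxygen.

The level B3LYP-D3(BJ)/def2-SVP and the gas phase are common to the four reaction energies; right-hand side less left-hand side, taken between the separate, relaxed molecules of the two sides: that is either member's reaction energy; the four numbers rest on the structures optimised at B3LYP-D3(BJ)/def2-SVP, on which the harmonic frequencies are computed at the same level; reaction energies are ranked with their signs, the more negative being the lower, and not ranked at 1.0 kcal/mol or less apart; free energy is meant at 298.15 K, with each molecule as an ideal gas at 1 atm. The difluoromethyl member has a reaction energy of -20.1 kcal/mol in electronic energy, the methoxycarbonyloxy member one of -22.1 kcal/mol, so that the methoxycarbonyloxy member lies 2.0 kcal/mol lower. For the reaction energy in free energy the calculation returns -17.7 kcal/mol for the difluoromethyl member and -19.2 kcal/mol for the methoxycarbonyloxy member; the methoxycarbonyloxy member's reaction energy is the lower of the two, by 1.5 kcal/mol. The difference, the methoxycarbonyloxy member's reaction energy less the difluoromethyl member's, is itself a reaction energy: that of a formal exchange, the methoxycarbonyloxy member's reaction run forwards and the difluoromethyl member's run backwards. The difluoromethyl member's reaction energy shifts by +2.4 kcal/mol between electronic energy and free energy; the methoxycarbonyloxy member's shifts by +2.9 kcal/mol: the difference goes from -2.0 kcal/mol to -1.5 kcal/mol, a change of 0.5 kcal/mol. From 249 reactions of this class 271 pairs were formed and counted: the median shift of a reaction energy is 2.0 kcal/mol in size, the median change of a difference 0.4 kcal/mol; eight in ten differences change by 0.8 kcal/mol or less; 198 pairs can be ranked in electronic energy, and in free energy the ranking is unchanged in 184, reversed in none and lost, as too close, in 14; that count includes this pair. For one more pair from the class, the difference in free energy can be put equal to the one in electronic energy, a rule that is off by 0.8 kcal/mol or less eight times out of ten; the lower member stays the lower in 184 of 198 pairs that can be ranked; the 0.4 kcal/mol of a difference compares with 2.0 kcal/mol for a reaction energy on its own: at least double; agreement between the two settings is counted; the accuracy of the harmonic treatment is a separate matter. For this pair the rule is off by 0.5 kcal/mol, a miss within the 0.8 kcal/mol that covers eight pairs in ten; in electronic energy as in free energy, the lower reaction energy belongs to the methoxycarbonyloxy member.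

How often such an estimate holds was counted on some computed cases of the class; for further cases it may hold less often.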